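`O=[S:6]1(=O)[CH2:9][CH:4]=[CH:2][C@@H:1]1C1CCC1`

Start with what sits on the ring. The sulfur S6 carries two oxygens, each drawn with a double bond, and it is joined to two carbons, C9 and C1. C9 is a plain methylene carbon: two hydrogens and no other group. C1 carries one hydrogen and a cyclobutyl group, and it is a stereocentre as drawn. Between these two carbons lie C4 and C2, each with one hydrogen and joined to each other by the ring's double bond. C2 stands next to the carbon with the cyclobutyl group, and C4 stands next to the methylene carbon.

The reaction as drawn is `O=[S:6]1(=O)[CH2:9][CH:4]=[CH:2][C@@H:1]1C1CCC1>>O=[S:6]=O.C1CC(/[CH:1]=[CH:2]/[CH:4]=[CH2:9])C1`. On the left stands `O=S1(=O)CC=C[C@@H]1C1CCC1`, a five-membered ring of one sulfur and four carbons. On the right stand sulfur dioxide, `O=S=O`, and the diene `C=C/C=C/C1CCC1`. The step drawn here, read from left to right, is a cheletropic loss of sulfur dioxide from a 3-sulfolene to a diene.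

Now the bonds, read off the drawing. Two bonds break, C9-S6 and C1-S6. These are the two bonds that tie the sulfur into the ring, so the ring opens on both sides of S6. The sulfur leaves with its two oxygens as a molecule of three atoms, and both of its bonds to oxygen stay as drawn. In the same step, C9-C4 rises to a double bond, C2-C1 rises to a double bond, and C4-C2 drops to a single bond. The carbons stay joined as one open chain, running C9, C4, C2, C1.

Each end of that chain can be followed from the reactant into the diene. C9 becomes the bare methylene end of the diene and keeps its two hydrogens. C1 becomes the other end of the diene, still with its one hydrogen and its cyclobutyl group, and it is a stereocentre no longer. The double bond between C2 and C1 is drawn trans. The four-membered ring of the cyclobutyl group is joined to C1 through one of its carbons, and none of its own bonds is among those that change. One molecule goes in and two come out.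

At B3LYP-D3(BJ)/def2-SVP in the gas phase: electronic energies, counted from the minimum at the reactant end of the path; a bond's progress is the share made of its change in Wiberg bond order between the path's two ends. This step's barrier is 17.7 kcal/mol and its reaction energy +0.9 kcal/mol. The saddle point has C9-S6 at 2.28 Å (bond order 0.36) and C1-S6 at 2.38 Å (bond order 0.31). On the mean the two breaking bonds have come 56% of their way at the saddle point; the 408 steps of its class computed alike show a median of 54%, eight of ten between 50% and 58%: this step lies inside that span. Up to a reaction energy of +1.1 kcal/mol, their median, these steps make up the half with the lower reaction energies, with saddle points at a median of 54%; the other half at 55%: within a point of each other: in this class the two halves do not part; this step is of the half with the lower reaction energies. From class to class: of the 87 classes computed alike, the third whose median reaction energies are the most downhill (-107.9 kcal/mol to -31.5 kcal/mol) has its classes' saddle points at a median of 27%, the middle third 39%, the third at the uphill end (-9.5 kcal/mol to +39.7 kcal/mol) 51%; this step's class, at +1.1 kcal/mol, is of the last third; for related steps textbooks know this direction, the more downhill the earlier the saddle point, as the Hammond postulate. In this step's class the bonds have come within 4 points of the class's median in eight of ten or more of the steps: so much to allow for on a next step of the class. On the same geometries the more reliable ωB97M-V/def2-TZVP gives this step a barrier of 30.9 kcal/mol and a reaction energy of +12.0 kcal/mol. At ωB97M-V/def2-TZVP the median reaction energy for this step's class would be about +14 kcal/mol in place of +1.1 kcal/mol.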